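On seeing `C/[C:6](=[N:2]\O[CH:9]=[CH2:5])[NH2:3]` beside `[H]/[N:3]=[C:6](\C)[N:2]1O[CH:9]1[CH3:5]`, the forecaster thought of an intramolecular hydrogen shift tied to a ring closure. The forecaster reasoned that the cyclic arrangement of the reacting atoms should be geometrically comfortable, and it reasoned that the difficulty would lie elsewhere.

The drawn structures fix what has to change. In the reactant H3 is bonded to N3, the amino nitrogen on C6, and C6 is doubly bonded to N2. N2 carries an oxygen atom, and that oxygen carries the vinyl group made of C9 and C5. In the product the former H3 is bonded to C5. N3-H3 breaks and C5-H3 forms. C9-N2 forms as well, so a three-membered ring of N2, the oxygen atom and C9 closes. In the drawing C6-N3 rises to a double bond, C6-N2 drops to a single bond, and C9-C5 drops to a single bond. The nitrogen-oxygen bond is drawn single on both sides. The whole change reads `C/[C:6](=[N:2]\O[CH:9]=[CH2:5])[NH2:3]>>[H]/[N:3]=[C:6](\C)[N:2]1O[CH:9]1[CH3:5]`, and at the saddle point the reacting atoms form a ring of six atoms.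

Two arguments carried the forecaster's guess for the barrier. The forecaster argued that the small ring with two heteroatoms would be costly to close, and it reasoned that the angle of closure would suit neither C9 nor N2. The forecaster reasoned that the reactant should profit from conjugation in the vinyl ether part and in the amidine part, and it thought that both would be given up in the product. The forecaster concluded that the product would lie above the reactant in energy, and it expected a high barrier. From the same argument the forecaster inferred that the transition state should look like the product. It expected the bond from N3 to H3 to be substantially stretched there. It expected the new bond from C9 to N2 to be partly made but still much longer than in the finished ring.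

The geometry of the saddle point comes next. The calculation gives C5-H3 at 1.75 Å and C9-N2 at 1.56 Å and N3-H3 at 1.13 Å at the transition state. For what follows, charges are IAO charges and bond orders are Wiberg bond orders in the IAO basis, at B3LYP-D3(BJ)/def2-SVP on the data set's geometries. The ring-closing bond is described by a bond order of 0.71 for C9-N2 at the transition state, and the calculation gives a bond order of 0.65 for N3-H3 and a bond order of 0.24 for C5-H3. On how far each of the two bonds to H3 has come: N3-H3 stands at 27% of its change in bond order, and C5-H3 stands at 26% of its change in bond order. For the ring closure, C9-N2 stands at 74% of its change in bond order. Comparing the ring closure with the bond that hydrogen gives up: at the transition state, N3-H3 is less advanced than C9-N2. Over the whole set, on average the three forming and breaking bonds stand at 42% of their change in bond order at the transition state, and the calculation assigns a synchronicity of 0.63 at the transition state. The charges at the vinyl end are -0.55 e on C5 at the transition state and 0.17 e on C9.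

The remaining question is how high the saddle point stands. For the energies, energies are given in electronic energy at B3LYP-D3/TZVP in the gas phase, unless something else is named, and a barrier is counted from the reactant as the data set optimised it on its own. The energies are the RGD1 data set's own, at B3LYP-D3/TZVP; the set assigned the saddle point to this reaction with a trained classifier and reports no path followed from it at a DFT level; bond orders and charges are ours, at B3LYP-D3(BJ)/def2-SVP on the data set's geometries. The calculation gives a barrier of 60.3 kcal/mol in electronic energy at B3LYP-D3/TZVP in the gas phase (above the reactant as the data set optimised it on its own). Between the two sides it gives a reaction energy of 13.8 kcal/mol in electronic energy at B3LYP-D3/TZVP in the gas phase (between the molecules of the two sides, each as the data set optimised it on its own). For the back reaction it gives a reverse barrier of 46.6 kcal/mol in electronic energy at B3LYP-D3/TZVP in the gas phase (above the product as the data set optimised it on its own).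

The guesses can now be held against these numbers, one at a time. On the height: the blind forecast of 47.0 kcal/mol for the barrier in electronic energy at B3LYP-D3/TZVP in the gas phase (above the reactant as the data set optimised it on its own) came out 13.3 kcal/mol too low. On the ring-closing distance: the blind forecast of 1.95 Å for C9-N2 at the transition state came out 0.39 Å too long. On the bond that releases the hydrogen: the forecast of 1.30 Å for N3-H3 came out 0.17 Å too long. On the position of the saddle point between the two sides: the blind forecast that the transition state would be late does not hold: the transition state is central.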